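`OC[C:2](/[CH:4]=[CH:6]\[CH:7]=[CH2:5])=[CH2:3]>>OC[C:2]1=[CH:4][CH:6]=[CH:7][CH2:5][CH2:3]1`

`c1cc([C:2](/[CH:4]=[CH:6]\[CH:7]=[CH2:5])=[CH2:3])ccn1>>c1cc([C:2]2=[CH:4][CH:6]=[CH:7][CH2:5][CH2:3]2)ccn1`

Taken from left to right as drawn, the one reaction is a 6 pi electrocyclic ring closure and so is the other.

The single change between the two structures is the group on C2: the hydroxymethyl member carries a hydroxymethyl group there, a methylene carbon bearing a hydroxyl, and the 4-pyridyl member carries a 4-pyridyl group, a pyridine ring joined through the carbon opposite its nitrogen. Each left-hand side is an open carbon chain running C3, C2, C4, C6, C7, C5, with double bonds at C2-C3, C6-C4 and C5-C7. Each right-hand side is a cyclohexadiene, a six-membered carbon ring. The bond changes are the same in both members. C5-C3 forms, joining the two chain ends and closing the ring. C4-C2 rises to a double bond, and C7-C6 rises to a double bond. C2-C3, C6-C4 and C5-C7 each drop to a single bond; no pair of bonded atoms comes apart. On the left-hand side the group stands on C2, an atom of the C2-C3 double bond, next to the chain end C3. On the right-hand side it stands on C2 as a ring atom of the C4-C2 double bond, next to C3, one end of the new bond. C5, the other end of that bond, lies two bonds from C2 in the ring.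

A difference of 1.0 kcal/mol or less is too close to call; above that, the lower reaction energy is the more negative or less positive one; the four reaction energies are electronic energies, computed for the gas phase; right-hand side less left-hand side, taken between the reactant and the product, each at its lowest located minimum: that is either member's reaction energy; structures are not part of the comparison: reactants and products are those optimised at B3LYP-D3(BJ)/def2-SVP for both levels.

Taken at B3LYP/def2-SVP, the reaction energy is -19.3 kcal/mol in the hydroxymethyl member's case and -22.1 kcal/mol in the 4-pyridyl member's; the difference comes to 2.8 kcal/mol, and the lower value belongs to the 4-pyridyl member.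

The hydroxymethyl member has a reaction energy of -20.1 kcal/mol at B3LYP-D3(BJ)/def2-SVP, the 4-pyridyl member one of -22.1 kcal/mol: the 4-pyridyl member is lower in reaction energy by 2.0 kcal/mol.

Subtracting the hydroxymethyl member's reaction energy from the 4-pyridyl member's gives the energy of a formal exchange: the 4-pyridyl member's reaction forwards, the hydroxymethyl member's backwards.

The step from B3LYP/def2-SVP to B3LYP-D3(BJ)/def2-SVP changes the reaction energy of the hydroxymethyl member by -0.8 kcal/mol and that of the 4-pyridyl member by 0.0 kcal/mol; with its sign, the difference is -2.8 kcal/mol before and -2.0 kcal/mol after the change, 0.8 kcal/mol apart.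

In this class, where 108 pairs of 88 reactions are counted, signs aside, the median is 1.0 kcal/mol for a reaction energy's shift and 0.4 kcal/mol for a difference's change, and 1.0 kcal/mol bounds the change in eight pairs out of ten; a lower member is named at B3LYP/def2-SVP in 78 pairs; at B3LYP-D3(BJ)/def2-SVP that member stays lower in 75, gives way in none, and the call is too close in 3; this pair was itself counted.

Given a further pair from this class, take the difference at B3LYP-D3(BJ)/def2-SVP to be its value at B3LYP/def2-SVP: within 1.0 kcal/mol of that value eight times out of ten; the lower member stays the lower in 75 of 78 pairs that can be ranked; for a single reaction energy the median shift is 1.0 kcal/mol, two times the difference's 0.4 kcal/mol or more; what is measured is the change of level, not the error of either level.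

This pair's own difference changes by 0.8 kcal/mol between the two settings, within the rule's 1.0 kcal/mol; at B3LYP/def2-SVP as at B3LYP-D3(BJ)/def2-SVP, the lower reaction energy belongs to the 4-pyridyl member.

How often such an estimate holds was counted on some computed cases of the class; for further cases it may hold less often.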